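What sits on and next to the reacting atoms can be read off the reaction as drawn: `C1C[C:5](=[O+:7][O-:3])C1.Fc1c(F)c(F)c(C[SH:9])c(F)c1F>>Fc1c(F)c(F)c(C[S:9][C:5]2([O:7][OH:3])CCC2)c(F)c1F`. The step drawn here, read from left to right, is an addition of the S-H bond of a single thiol molecule across a carbonyl oxide, computed in the gas phase.

The carbonyl oxide on the left has a ring of four carbon atoms. C5 is one of them, and its two ring neighbours are methylene groups, joined to each other through a third methylene group. Outside the ring C5 carries a double bond to O7, and it bears no hydrogen. O7 has a formal positive charge and is bonded to O3, the end atom of the chain, which has a formal negative charge. The thiol on the left is a benzene ring with five fluorine atoms on it; the sixth ring carbon bears a methylene group, and that methylene group bears S9. S9 has H9 as its second neighbour, the one hydrogen on sulfur.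

The right side shows one neutral molecule that contains every atom of both partners. In it C5-S9 is a new bond, which links the carbon ring to the sulfur of the fluorinated benzyl group. O3-H9 is also a new bond, and O3 ends a hydroperoxy group, with O7 as the oxygen attached to C5. S9-H9 is lost. C5-O7 drops to a single bond, and the drawing shows no formal charge on O7 or O3. C5 in the product has four single bonds: to S9, to O7 and to its two ring neighbours. S9 has two neighbours, C5 and the methylene carbon of the benzyl group.

Electronic energies in the gas phase are used throughout; a reaction energy is the difference between the separate, relaxed molecules of the two sides; one set of geometries, optimised at B3LYP-D3(BJ)/def2-SVP, serves both levels. From B3LYP/def2-SVP to B3LYP-D3(BJ)/def2-SVP this step's reaction energy goes from -40.9 kcal/mol to -51.1 kcal/mol; that is a shift of -10.2 kcal/mol. For this class (92 counted steps), the shift has a median of -8.5 kcal/mol, eight of ten from -9.9 kcal/mol to -7.4 kcal/mol; this step is among those counted and lies under that span. On a further step of the class, its reaction energy at B3LYP/def2-SVP less 8.5 kcal/mol stands for the one at B3LYP-D3(BJ)/def2-SVP; 1.4 kcal/mol is the margin, that span's farthest reach from its median; what the margin covers is the shift's spread among the counted steps, not the error of either level. On this step: -40.9 kcal/mol less 8.5 kcal/mol gives -49.4 kcal/mol, against -51.1 kcal/mol at B3LYP-D3(BJ)/def2-SVP, a gap of 1.7 kcal/mol, outside the margin; taken over unchanged, the value at B3LYP/def2-SVP would lie 10.2 kcal/mol from the one at B3LYP-D3(BJ)/def2-SVP.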